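Start with what you can read off the drawing: `CC(=O)OC[c:1]1[n:8][n:2][cH:7][n:3][n:10]1.[CH:6]#[CH:4]>>CC(=O)OC[C@:1]12[N:8]=[N:2][C@H:7]([N:3]=[N:10]1)[CH:4]=[CH:6]2`. The first partner, `CC(=O)OC[c:1]1[n:8][n:2][cH:7][n:3][n:10]1`, is a six-membered ring with four nitrogen atoms. On C1 you see a methylene group that carries the ester group, while C7 bears only a hydrogen. N8 and N10 flank C1, and N2 and N3 flank C7. In the second partner, `[CH:6]#[CH:4]`, C6 and C4 each hold one hydrogen and nothing else. What must happen? C1-C6 and C7-C4 form, and a bicyclic skeleton closes. In the drawn product, N8-N2 and N10-N3 are double bonds, and so is C6-C4.

As drawn, from left to right, this step is a Diels-Alder reaction of an azine with an alkyne.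

What would you expect from these structures? The ring with its four nitrogens should be short of electrons, and the triple bond should supply them. The forecaster reasoned that an unsubstituted triple bond would be a mediocre donor. It reasoned that the ester group would help only a little from its saturated carbon. The forecaster judged that the barrier would be that of a weak donor meeting an activated but unexceptional ring. The forecaster reasoned that two pi bonds would be traded for two sigma bonds. It judged that the ring would give up little stabilization and that the bicyclic adduct would pay a price, so the step should be clearly downhill without being enormous.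

So how high is the barrier? Unless something else is named, an energy here is an electronic energy at ωB97M-V/def2-TZVP on geometries from B3LYP-D3(BJ)/def2-SVP in the gas phase and a barrier is counted from the separated molecules. The climb comes out as a 16.3 kcal/mol barrier at ωB97M-V/def2-TZVP//B3LYP-D3(BJ)/def2-SVP in the gas phase, in electronic energy, above the separated molecules. The blind forecast of 24.0 kcal/mol for the barrier in electronic energy above the separated molecules at ωB97M-V/def2-TZVP//B3LYP-D3(BJ)/def2-SVP in the gas phase was 7.7 kcal/mol too high.

But which energy do you mean? With zero-point energy you arrive at a 17.8 kcal/mol barrier at ωB97M-V/def2-TZVP//B3LYP-D3(BJ)/def2-SVP in the gas phase, in electronic energy with zero-point energy, above the separated molecules. Enthalpy brings a 16.5 kcal/mol barrier at ωB97M-V/def2-TZVP//B3LYP-D3(BJ)/def2-SVP in the gas phase, in enthalpy, above the separated molecules. The free energy of activation is the free-energy difference between the saddle point and the starting molecules, the quantity that enters the rate of a step. For this step the calculation reaches a 28.9 kcal/mol barrier at ωB97M-V/def2-TZVP//B3LYP-D3(BJ)/def2-SVP in the gas phase, in free energy (harmonic, 1 atm), above the separated molecules. What about the low modes? Their treatment after Grimme leaves you with a 28.7 kcal/mol barrier at ωB97M-V/def2-TZVP//B3LYP-D3(BJ)/def2-SVP in the gas phase, in free energy (low modes after Grimme, 1 atm), above the separated molecules. And the standard state? Here you read a 27.0 kcal/mol barrier at ωB97M-V/def2-TZVP//B3LYP-D3(BJ)/def2-SVP in the gas phase, in free energy (harmonic, 1 M), above the separated molecules. Both choices at once bring a 26.9 kcal/mol barrier at ωB97M-V/def2-TZVP//B3LYP-D3(BJ)/def2-SVP in the gas phase, in free energy (low modes after Grimme, 1 M), above the separated molecules.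

Where else can the count begin? The two partners form a complex, and from there the climb is a 21.9 kcal/mol barrier at ωB97M-V/def2-TZVP//B3LYP-D3(BJ)/def2-SVP in the gas phase, in electronic energy, above the complex of the two partners. The same zero yields a 24.8 kcal/mol barrier at ωB97M-V/def2-TZVP//B3LYP-D3(BJ)/def2-SVP in the gas phase, in free energy (harmonic, 1 atm), above the complex of the two partners.

Where does the step lead? The path ends with a -35.8 kcal/mol reaction energy at ωB97M-V/def2-TZVP//B3LYP-D3(BJ)/def2-SVP in the gas phase, in electronic energy, between the minima at the two ends of the path. You also find a -34.8 kcal/mol reaction energy at B3LYP-D3(BJ)/def2-SVP in the gas phase, in electronic energy, between the minima at the two ends of the path. The two sides come to a -41.4 kcal/mol reaction energy at ωB97M-V/def2-TZVP//B3LYP-D3(BJ)/def2-SVP in the gas phase, in electronic energy, between the separate, relaxed molecules of the two sides. The blind forecast of -28.0 kcal/mol for the reaction energy in electronic energy between the separate, relaxed molecules of the two sides at ωB97M-V/def2-TZVP//B3LYP-D3(BJ)/def2-SVP in the gas phase was 13.4 kcal/mol too high.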